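Let us begin with what the drawing gives us. We put the 3-furyl member on the board: `CC[B:3](CC)[CH2:4][C:6](c1ccoc1)=[O:7]>>CC[B:3](CC)[O:7][C:6](c1ccoc1)=[CH2:4]`. B3 carries two ethyl groups and is bonded to the methylene carbon C4, and C4 is bonded to the carbonyl carbon C6, which holds O7. As drawn, B3-O7 forms and B3-C4 breaks, while C4-C6 rises to a double bond and C6-O7 drops to a single bond. The group we vary stands on C6, next to both C4 and O7. The 3-furyl group is a five-membered ring with one oxygen in it, and in this member C6 holds that ring directly. In the acetoxymethyl member, `CC[B:3](CC)[CH2:4][C:6](=[O:7])COC(C)=O`, C6 holds a methylene carbon that bears the ester oxygen.

From these structures the forecaster reasoned that the 3-furyl ring would stay conjugated with the new carbon-carbon double bond as it forms. It reasoned, mistakenly, that negative charge on the C4-C6-O7 fragment would spread into the ring; such charge sits on the ends, C4 and O7, and does not delocalise into a group on the middle carbon, C6. On the forecaster's reasoning, the transition state should then be stabilised relative to the reactant. The forecaster argued that the acetoxymethyl group could offer no such conjugation. It reasoned that the ester oxygen would lower the Lewis basicity of O7 and weaken its donation to boron. The forecaster expected the ester carbonyl oxygen to chelate boron in the reactant, and that chelate would lower the starting minimum. A barrier counted from that minimum would carry an extra penalty. The forecaster concluded that the 3-furyl member would have the lower barrier, and it guessed a size for the gap.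

Now the energies. The level is ωB97M-V/def2-TZVP//B3LYP-D3(BJ)/def2-SVP in the gas phase, the energies are given in electronic energy and a barrier is counted from the reactant at its lowest located minimum, unless something else is named. The blind forecast that the 3-furyl member would have the lower barrier holds: the barrier in electronic energy above the reactant at its lowest located minimum at ωB97M-V/def2-TZVP//B3LYP-D3(BJ)/def2-SVP in the gas phase for the 3-furyl member, 7.6 kcal/mol, is lower than that for the acetoxymethyl member, 11.7 kcal/mol. On the size of the gap, the blind forecast of 3.0 kcal/mol for the gap by which the 3-furyl member would lie below the other, both barriers taken in electronic energy above the reactant at its lowest located minimum at ωB97M-V/def2-TZVP//B3LYP-D3(BJ)/def2-SVP in the gas phase, came out 1.1 kcal/mol too small, which counts as a hit. Going from the 3-furyl group to the acetoxymethyl group on C6, the barrier in electronic energy above the reactant at its lowest located minimum at ωB97M-V/def2-TZVP//B3LYP-D3(BJ)/def2-SVP in the gas phase of the acetoxymethyl member lies 4.1 kcal/mol above that of the 3-furyl member.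

Then we look at each transition state, bond by bond. Bond orders are Wiberg bond orders in the IAO basis and charges are IAO charges, at B3LYP-D3(BJ)/def2-SVP. The group on C6 stands next to O7, and the bonds to ask about are B3-O7 and B3-C4. At the transition state of the 3-furyl member, B3-C4 is less advanced than B3-O7, and at the transition state of the acetoxymethyl member, B3-C4 is less advanced than B3-O7. For where the saddle point stands on the path, the transition state is central in both members.

We turn next to boron, to C4 and to how evenly the bonds change. The two members are about the same in the mean share of their change in bond order that the two forming and breaking bonds have made, the charge on B3, the charge on C4 and the synchronicity, all at the transition state. At the oxygen, the calculation puts -0.37 e on O7 at the transition state of the 3-furyl member beside -0.35 e on O7 at the transition state of the acetoxymethyl member.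

Where does each member end up? The acetoxymethyl member arrives at `[CH2:4]=[C:6](COC(C)=O)[O:7][B:3](CC)CC`, with boron on O7 and a double bond between C4 and C6. The reaction energy in electronic energy between the reactant and the product, each at its lowest located minimum at ωB97M-V/def2-TZVP//B3LYP-D3(BJ)/def2-SVP in the gas phase for the 3-furyl member, -15.8 kcal/mol, is lower than that for the acetoxymethyl member, -14.1 kcal/mol.

One more pair of barriers goes on the board. The barrier in electronic energy above the reactant at its lowest located minimum at B3LYP-D3(BJ)/def2-SVP in the gas phase for the acetoxymethyl member, 14.0 kcal/mol, is higher than that for the 3-furyl member, 8.2 kcal/mol.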